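`C[Si](C)(C)[C:1]1=[C:8](Cl)[C:5](=[O:10])[C:7](=[O:6])[O:9]1>>C[Si](C)(C)[C:1]([C:8](Cl)=[C:5]=[O:10])=[O:9].[C-:7]#[O+:6]`

`CC(C)[C:1]1=[C:8](Cl)[C:5](=[O:10])[C:7](=[O:6])[O:9]1>>CC(C)[C:1]([C:8](Cl)=[C:5]=[O:10])=[O:9].[C-:7]#[O+:6]`

As drawn, from left to right, either reaction is a loss of carbon monoxide from a furan-2,3-dione to an alpha-oxoketene.

The one change between the two structures is the group on C1: the trimethylsilyl member carries a silicon atom with three methyl groups there, the isopropyl member a carbon atom with two methyl groups and a hydrogen. Each reactant is a five-membered ring with one oxygen in it. Going round from C1, the ring atoms are C8, which bears the chlorine, C5 with its carbonyl oxygen O10, C7 with its carbonyl oxygen O6, and the ring oxygen O9, which closes back onto C1. C1 and C8 are joined by the double bond of the ring. In both reactions two bonds break, O9-C7 and C7-C5, and none forms. C7 leaves the ring with O6, and C7-O6 rises to a triple bond. O9-C1 rises to a double bond, a ketone carbonyl at C1. C8-C1 drops to a single bond, and C5-C8 rises to a double bond. The changed group sits on C1, which is the end of neither breaking bond; it stands next to O9, which loses C7. The products are an open-chain ketene, with the group on C1 and the chlorine on C8, and carbon monoxide.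

The numbers compared are electronic energies at B3LYP-D3(BJ)/def2-SVP; both media are asked on one set of geometries, optimised in the gas phase; both members' barriers are counted from the reactant at its lowest located minimum; two barriers that lie 1.0 kcal/mol or less apart count as too close to call.

The trimethylsilyl member comes to a barrier of 33.1 kcal/mol in the gas phase, the isopropyl member to one of 30.7 kcal/mol: the two lie 2.4 kcal/mol apart, and the isopropyl member has the lower barrier.

In a conductor-like polarizable continuum model of toluene one finds a barrier of 35.0 kcal/mol for the trimethylsilyl member and of 32.6 kcal/mol for the isopropyl member, a gap of 2.4 kcal/mol with the isopropyl member as the lower.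

Between the gas phase and the conductor-like model of toluene the two barriers move by +1.9 kcal/mol (the trimethylsilyl member) and +1.9 kcal/mol (the isopropyl member): taken as the isopropyl member's barrier less the trimethylsilyl member's, the gap is -2.4 kcal/mol before the change and after, no move to the tenth.

Among 345 counted pairs that 238 reactions of the class form, the median size of a barrier's move is 1.6 kcal/mol, that of a gap's move 0.2 kcal/mol; 0.5 kcal/mol or less holds for eight of ten gaps; of the 196 pairs whose gap is called in the gas phase, the order is kept in the conductor-like model of toluene by 185, turned round by none and too close to call for 11; this pair is among those counted.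

Where a further pair of the class comes in, the gap in the conductor-like model of toluene is estimated as the gap in the gas phase, plus or minus 0.5 kcal/mol in eight cases of ten; the barriers themselves move at least twice as far: 1.6 kcal/mol in the median against 0.2 kcal/mol; these numbers leave aside how near the continuum model comes to the truth.

With 0.0 kcal/mol, the move of this pair's gap lies within the 0.5 kcal/mol that eight of ten keep; the pair's order holds: the isopropyl member has the lower barrier in the gas phase and in the conductor-like model of toluene.

How often such an estimate holds was counted on some computed cases of the class; for further cases it may hold less often.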